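The bonds to account for in `CC(C)C[N+:2](=[CH2:4])[CH-:8][CH:5]=[C:7](C)[CH3:9]>>CC(C)C[N:2]([CH3:4])/[CH:8]=[CH:5]\[C:7](C)=[CH2:9]` are H9-C4, which has to be made, and H9-C9, which has to be broken. As drawn, from left to right, this step is a [1,6] shift of hydrogen from a methyl group, cis to the dipole on the far carbon of the vinyl group, to the methylene end of a vinyl azomethine ylide, giving an N-methyl-1-aminodiene. The reactant is a neutral molecule drawn with two formal charges, plus on N2 and minus on C8. N2 carries three carbon substituents: an isobutyl group, C4 by a double bond and C8 by a single bond. C4 is a methylene end with two hydrogens. C8 bears one hydrogen and is joined to C5, which carries one hydrogen and a double bond to C7. C7 holds two methyl groups, and C9, one of them, is the carbon that gives up H9. The product is drawn with no formal charges. H9 passes from C9 to C4, and C4 becomes a methyl group on N2, as N2-C4 drops to a single bond. C9 becomes a terminal methylene group, as C9-C7 rises to a double bond. C7-C5 drops to a single bond, and C5-C8 rises to a double bond, with N2 and C7 drawn cis across it. The double bonds C5-C8 and C9-C7 make up the diene of the product, with N2 on its C8 end. The geometries come from B3LYP-D3(BJ)/def2-SVP and stay the same at both levels; electronic energies in the gas phase are used throughout; reaction energies are differences between the reactant and the product, each at its lowest located minimum. This step's reaction energy reads -18.9 kcal/mol at B3LYP-D3(BJ)/def2-SVP and -23.5 kcal/mol at ωB97M-V/def2-TZVP, a shift of -4.6 kcal/mol. Over 127 counted steps of this class, the median shift is -4.5 kcal/mol, with eight of ten between -5.7 kcal/mol and -3.3 kcal/mol; this step is among those counted and lies inside that span. For a further step of this class, take 4.5 kcal/mol off its reaction energy at B3LYP-D3(BJ)/def2-SVP to estimate the one at ωB97M-V/def2-TZVP, allowing 1.2 kcal/mol, as far as that span reaches from the median; the margin tells how well the one level can stand in for the other in this class, not how accurate either is. On this step: -18.9 kcal/mol less 4.5 kcal/mol gives -23.4 kcal/mol, where ωB97M-V/def2-TZVP gives -23.5 kcal/mol, 0.1 kcal/mol away, inside the margin; the rule aside, 4.6 kcal/mol separates the value at B3LYP-D3(BJ)/def2-SVP from the value at ωB97M-V/def2-TZVP.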